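How far apart are the two reacting carbons at the transition state of this step? Here is the step as drawn: `CC(C)Oc1c(Cl)ccc(N(C[CH:5]=[CH2:7])C(=O)C(=O)NC2CC(C)(C)NC(C)(C)C2)[c:1]1>>CC(C)Oc1c(Cl)ccc2[c:1]1[CH2:7][CH:5]CN2C(=O)C(=O)NC1CC(C)(C)NC(C)(C)C1`.

Read the left side with me. C1 is a ring carbon that carries no hydrogen and bears the unpaired electron. What are its neighbours? One is the ring carbon with the isopropoxy group, and the other is the ring carbon with the nitrogen. That nitrogen carries two substituents: a chain of two adjacent carbonyl groups, which ends in an amide, and the allyl group. In the allyl group, a methylene links the nitrogen to C5, and C5 is double-bonded to the terminal carbon C7.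

Now the right side. What has to change? C7-C1 forms, and no bond breaks. C7-C5 falls to a single bond, and the unpaired electron sits on C5. What happens here is a closure of a six-membered ring by an aryl radical at an allyl group.

So, what separates the two reacting carbons? Between them the computation returns C7-C1 of length 2.28 Å in the transition structure. And what of the double bond? Compare C7-C5 measuring 1.32 Å at the reactant end with C7-C5 measuring 1.35 Å at the saddle point. For the right-hand structure you then find a C7-C1 length of 1.51 Å at the path's product end and C7-C5 measuring 1.49 Å at the path's product end.

How high is the barrier? For every energy from here on, gas-phase electronic energy is meant, counted from the minimum at the start of the path. The source of the energies and coordinates is OrbMol v2, a neural network potential. For this step you have a barrier of 5.2 kcal/mol. And where does the step finish? You arrive at a reaction energy of -37.7 kcal/mol, from one end of the path to the other. The barrier comes from one starting conformer. The potential mimics ωB97M-V in def2-TZVPD.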